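On seeing `[H]/N=[N:4]\[CH:1](C)[O:7][C:6](=O)O`, the forecaster thought of an acyl group handed from oxygen to nitrogen. The structures say what has to change. In the reactant C1 carries a methyl group, the diazenyl nitrogen N4 and the oxygen O7, and O7 is bonded to the carboxyl carbon C6. The products are `C[CH:1]=[O:7]` and `[H]/N=[N:4]\[C:6](=O)O`. C6-N4 forms, C6-O7 breaks and C1-N4 breaks, while C1-O7 rises to a double bond. The reacting atoms form a ring of four atoms at the transition state.

How high would the barrier be? The forecaster reasoned that so small a ring gives poor overlap for the nitrogen lone pair at the carboxyl carbon. It reasoned that the hydroxyl group and the carbonyl oxygen on that carbon should help it through a partly tetrahedral state. The forecaster thought the diazenyl unit a fair leaving group, because its double bond could take up electron density. The barrier was expected to stay high all the same.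

What would the transition state look like? The forecaster expected the bond from the saturated carbon to nitrogen to be strongly stretched. It expected the carboxyl carbon-oxygen bond to be stretched as well, though by a smaller amount. The forecaster concluded that bond making and bond breaking should each be about equally advanced, and that the transition state would be central.

Bond orders (Wiberg, IAO basis) and IAO charges are ours, at B3LYP-D3(BJ)/def2-SVP on the geometries of the RGD1 data set. The saddle point and the energies are that set's own: electronic energies at B3LYP-D3/TZVP in the gas phase, each side as the set optimised it, each molecule on its own. The set assigned the saddle point to this reaction with a trained classifier, and it reports no path followed from it at a DFT level.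

How long is the bond between C1 and N4 at the saddle point? The optimised structure has C1-N4 at 1.32 Å at the transition state. The forecast of 2.05 Å for C1-N4 came out 0.73 Å too long.

What of the carboxyl carbon and its oxygen? The same geometry shows C6-O7 at 1.31 Å. On that length, the forecast of 1.80 Å for C6-O7 came out 0.49 Å too long.

Where does the new bond stand? The distance found is C6-N4 at 3.09 Å, and with it goes a C6-N4 bond order of 0.00.

What do the bond orders of the two breaking bonds say? In the calculation, the bond order of C1-N4 at the transition state, 1.30, is larger than that of C6-O7, 1.16. The fourth side of the ring has a C1-O7 bond order of 0.62 at the transition state.

How far has each bond come? Bond by bond: C1-N4 stands at -30% of its change in bond order, and C6-O7 stands at -10% of its change in bond order. For the new bond, C6-N4 stands at 0% of its change in bond order. On average the three forming and breaking bonds stand at -13% of their change in bond order. As to the position of the saddle point, the blind forecast that the transition state would be central does not hold: the saddle point is early.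

What do the energies look like? The two sides are set apart by a reaction energy of 23.0 kcal/mol. For the way back the data set has a 19.2 kcal/mol reverse barrier above the separate products. The forward climb comes out as a barrier of 42.3 kcal/mol above the reactant. Against this number, the blind forecast of 38.0 kcal/mol for the barrier came out 4.3 kcal/mol too low.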